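Let me look at this: `n1(C)cnc2c1[n:9]cc(C#Cc1ccccc1)c2.c1cc(ccc1F)[CH2:6][Br:5]>>c1(ccc(cc1)F)[CH2:6][n+:9]1c2c(cc(C#Cc3ccccc3)c1)ncn2C.[Br-:5]`. The forecaster pictured the lone pair of N9 attacking C6 from the back.

What happens here is a displacement of halide from an alkyl halide by a pyridine-type nitrogen.

I read the drawing for myself. N9 lies in the six-membered ring of the substrate, bonded to two ring carbons. C6 is the methylene carbon of the fluorobenzyl bromide, between its ring and Br5. N9-C6 forms. C6-Br5 breaks. The reactants are neutral. The products are a cation and a bromide anion. The alkyne, the methyl group and the fluorine stay as they are in the product. I hold on to two questions: how large is the barrier, and how long are the two bonds at the transition state?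

Now the reasoning from the structures alone. The forecaster reasoned that making a cation and an anion from two neutral partners would be costly. It reasoned that the benzylic ring should share charge at C6 and make the transition state cheaper. The forecaster judged N9 a fairly good nucleophile, because the fused imidazole ring should donate electron density. The alkynyl group should offset this only mildly. The forecaster expected the N-methyl group near N9 to stand in the way of the incoming benzyl group. The two flat partners should pack well, and the forecaster reasoned that giving up this packing would add to the barrier. The forecaster concluded with one figure for the barrier. It expected a late transition state, with C6-Br5 well stretched and N9-C6 rather short.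

I turn to the calculation.

Both energies and geometries are those of OrbMol v2 (a neural network potential). Counting starts at the two partners' complex, in gas-phase electronic energy, unless said otherwise.

How high is the step? The calculation lands on a barrier of 32.5 kcal/mol. The blind forecast of 22.0 kcal/mol for the barrier was 10.5 kcal/mol too low. The path was followed from one initial conformer.

Next, the shape. The charges and the Wiberg bond orders were taken from GFN2-xTB. At the saddle point I read an angle N9-C6-Br5 of 159° at the saddle point. On charge, the substrate has given up charge at the transition state, and the fluorobenzyl bromide has taken up charge at the saddle point. The two bonds stand at a bond order of 0.36 for N9-C6 in the transition structure and a bond order of 0.43 for C6-Br5.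

I take C6-Br5 now. The reactant shows C6-Br5 at 1.96 Å at the reactant end of the path. The saddle point shows C6-Br5 of length 2.60 Å at the transition state. The guess of 2.50 Å for C6-Br5 lay 0.10 Å too short.

Then N9-C6. The product has an N9-C6 distance of 1.50 Å at the path's end. The saddle point has an N9-C6 distance of 1.95 Å in the transition state. The guess of 2.03 Å for N9-C6 lay 0.08 Å too long. The potential mimics ωB97M-V in def2-TZVPD.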